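Notes to self, the bonds to make and break in `c1ccc(-[c:7]2cc[c:5]([O:1][CH2:11][CH:4]=[CH2:8])[cH:6][cH:3]2)nc1>>C1=C[C:7](c2ccccn2)=[CH:3][C@H:6]([CH2:8][CH:4]=[CH2:11])[C:5]1=[O:1]`: C6-C8 forms and O1-C11 breaks.

Walking the chain on the left: C5 carries O1, O1 carries the methylene C11, C11 is joined to C4, and C4 is double-bonded to the terminal C8. C6 is a neighbour of C5 in the six-carbon ring, and C7, opposite C5 in that ring, carries the pyridine ring. The step drawn here, read from left to right, is a Claisen-type [3,3]-sigmatropic rearrangement of an allyl vinyl or allyl aryl ether, sulfide or amine.

Reading across to the right: C5-O1 rises to a double bond, C11-C4 rises to a double bond, and C4-C8 drops to a single bond. Inside the ring, C6-C5 and C6-C3 each drop to a single bond, and C3-C7 rises to a double bond. C6 keeps its hydrogen, so it ends as a saturated ring carbon carrying the three-carbon chain through C8, with C11 as the new terminal methylene.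

The saddle point and the minima on both sides were optimised at B3LYP-D3(BJ)/def2-SVP, and the two other levels here are single points on those geometries. At the saddle point, six of the eight labelled atoms form a ring, in a boat shape, and a bond that changes lies outside it.

Open questions: how high is this saddle point at each level, and which way does each single-point level shift the barrier? Convention for these notes: unless something else is named, barriers are counted from the reactant at its lowest located minimum and given in electronic energy, in the gas phase, at B3LYP-D3(BJ)/def2-SVP.

Shifts go down in the notes ahead of the barriers themselves. Taking the first single-point level, with B3LYP-D3(BJ)/def2-SVP as the reference, M06-2X/def2-TZVP//B3LYP-D3(BJ)/def2-SVP gives a barrier, counted from the reactant at its lowest located minimum, that is 8.6 kcal/mol higher, in electronic energy in the gas phase. For the second one, with B3LYP-D3(BJ)/def2-SVP as the reference, ωB97X-D/def2-TZVP//B3LYP-D3(BJ)/def2-SVP gives a barrier, counted from the reactant at its lowest located minimum, that is 6.5 kcal/mol higher, in electronic energy in the gas phase.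

Now the barriers themselves: the barrier in electronic energy above the reactant at its lowest located minimum in the gas phase, always with the saddle point and the minima on both sides as optimised at B3LYP-D3(BJ)/def2-SVP, comes to 37.9 kcal/mol at B3LYP-D3(BJ)/def2-SVP, 46.5 kcal/mol at M06-2X/def2-TZVP and 44.4 kcal/mol at ωB97X-D/def2-TZVP.

That leaves the two ends of the step, the ether and the ring ketone. On the optimised minima, the calculation has a 10.7 kcal/mol reaction energy between the reactant and the product, each at its lowest located minimum, in electronic energy at B3LYP-D3(BJ)/def2-SVP in the gas phase. The first single point on those minima comes to a 12.5 kcal/mol reaction energy between the reactant and the product, each at its lowest located minimum, in electronic energy at M06-2X/def2-TZVP//B3LYP-D3(BJ)/def2-SVP in the gas phase. The second comes to an 8.4 kcal/mol reaction energy between the reactant and the product, each at its lowest located minimum, in electronic energy at ωB97X-D/def2-TZVP//B3LYP-D3(BJ)/def2-SVP in the gas phase.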